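`C[N+:4](=N[CH2:6][O-:5])[CH3:9]`

Two methyl groups sit on N4, the nitrogen with the formal positive charge, and C9 is one of them; N4 is double-bonded to a second nitrogen, which carries the methylene C6, and C6 carries O5, the oxygen with the formal negative charge, as drawn here: `C[N+:4](=N[CH2:6][O-:5])[CH3:9]>>C/[N:4]=N/[CH2:6][O:5][CH3:9]`. What changes in this step is this: a carbon-oxygen bond forms and a carbon-nitrogen bond breaks; the class of this step holds steps that start from one molecule, taken from a public data set and computed anew, that share one pattern of such changes with it. For the class it counts which bonds change and which of them share an atom, nothing else in the molecule; no member has more than 10 non-hydrogen atoms. Both formal charges lie inside this one molecule, which is neutral overall, and they stand at the two ends of a chain of four atoms, from N4 through to O5. O5 has C6 as its sole neighbour and bears no hydrogen, while C6 bears two hydrogens. Four bonds along the chain separate C9 from O5 as drawn. The methyl group C9 changes its partner in this step: C9-N4 breaks and C9-O5 forms. What is new in the product, `C/[N:4]=N/[CH2:6][O:5][CH3:9]`, is the ether link: O5 now bears C9 beside C6, N4 bears a single methyl group, and neither atom carries a formal charge. The double bond between the two nitrogens is drawn trans in the product, with the methyl group on N4 across from C6. Geometries from B3LYP-D3(BJ)/def2-SVP; on them electronic energies in the gas phase, barriers from the minimum at the reactant end of the path. This step's barrier is 34.7 kcal/mol at B3LYP/def2-SVP and 34.6 kcal/mol at B3LYP-D3(BJ)/def2-SVP: it moves by -0.1 kcal/mol. Of its class 145 steps are computed alike: for them that move has a median of +0.8 kcal/mol, and eight of ten lie between +0.2 kcal/mol and +1.2 kcal/mol: this step lies under the lower end of that span. The barrier at B3LYP-D3(BJ)/def2-SVP of a next step computed alike is estimated by its barrier at B3LYP/def2-SVP with the class's median added, give or take 0.6 kcal/mol: it held in eight of ten or more of these steps. Taken as it is, this step's barrier at B3LYP/def2-SVP misses the one at B3LYP-D3(BJ)/def2-SVP by 0.1 kcal/mol; once the median is added the distance is 0.9 kcal/mol (the sum: 35.5 kcal/mol): outside the allowance; for this one step adding the median widens the miss. This step is one of the 145 steps counted.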